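How does this nitrile oxide add across the bromoalkyne, and how high is the barrier?

Begin with the ring of five reacting atoms at the transition state of `CC(=O)[C:4]#[N+:3][O-:8].C[C:9]#[C:7]Br>>CC(=O)[c:4]1[n:3][o:8][c:9](C)[c:7]1Br`: C4, N3 and O8 from one partner, C7 and C9 from the other. Take the left-hand partner as drawn. It holds a chain of three atoms: C4 carries the acetyl group and is triple-bonded to N3, N3 bears a formal plus charge, and O8, singly bonded to N3, bears a formal minus charge. The two ends of that chain are C4 and O8. Now the right-hand partner. It has the triple bond C7-C9, with bromine on C7 and a methyl group on C9. So two ends meet two ends: each end of the chain can reach one alkyne carbon, and a ring can close.

Which end goes to which carbon? The product as drawn answers that. In it the acetyl-bearing carbon C4 is joined to the bromine-bearing carbon C7, so C4-C7 is a new bond. The oxygen O8 is joined to the methyl-bearing carbon C9, so O8-C9 is a new bond as well. The other pairing of ends leads to a different product, with the bromine on the carbon next to oxygen, and that one is not the step treated here.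

Nothing leaves in this step: every atom of both partners is present in the product. The acetyl group, the bromine and the methyl group stay on the carbons that carried them, and none of their own atoms bears a label. With the product written in localised double bonds, C4-N3 drops to a double bond, and C7-C9 drops to a double bond. Going round the product ring, the atoms run C4, N3, O8, C9, C7 and back to C4. The formal charges on N3 and O8 are gone, and the product is a neutral isoxazole. What remains is the height of the pass at this saddle point.

Energies are electronic, at B3LYP-D3(BJ)/def2-SVP; the barrier is counted from the complex of the two partners; each number in a solvent rests on single points at the gas-phase geometries and is set against the gas phase; 0.5 kcal/mol or less counts as about the same. For this addition the calculation finds a barrier of 18.4 kcal/mol in the gas phase. The conductor-like model raises the barrier by 0.2 kcal/mol in acetonitrile and raises it by 0.1 kcal/mol in toluene: both count as about the same as in the gas phase. SMD raises the barrier by 0.1 kcal/mol in acetonitrile and raises it by 0.3 kcal/mol in toluene: both count as about the same as in the gas phase. For each solvent the two continuum models, the conductor-like one and SMD, give barriers within 0.5 kcal/mol of each other. The charges are IAO charges. The labelled atoms are C4, N3 and O8 of the nitrile oxide and C9 and C7 of the alkyne, and the bonds that change at them are C4-C7, O8-C9, C4-N3, C7-C9 and N3-O8. The labelled atoms bear 0.21 e less charge, whatever its sign, at the transition state than at the reactant end of the path. In every 100 steps computed alike whose labelled atoms bear over 0.10 e less charge, signs aside, at the transition state, acetonitrile in the conductor-like model lowers the barrier in 31, raises it in 32 and leaves it about the same in 37: this step belongs to the 37 with about the same barrier; in SMD acetonitrile leaves this step's barrier about the same.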